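Let us start with what is drawn. The diene is `CO[c:2]1[cH:8][cH:5][cH:3]o1`, a five-membered ring with one oxygen; C2 carries the methoxy group, and C3, C5 and C8 each carry a hydrogen. Its partner is `N#C/[CH:1]=[CH:9]/Cl`, an alkene with the cyano group on C1 and the chlorine on C9. In the product `CO[C@@:2]12[CH:8]=[CH:5][C@@H:3](O1)[C@H:9](Cl)[C@H:1]2C#N` the ring oxygen has become a bridge between C2 and C3. Two bonds form, C2-C1 and C3-C9. C8-C5 rises to a double bond, while C2-C8, C5-C3 and C1-C9 each drop to a single bond. The reacting atoms make a ring of six atoms at the transition state, and the arrangement is exo.

How high is the climb? The forecaster reasoned that the methoxy group would act as a strong donor on the diene. It reasoned that the cyano group would make the alkene a good acceptor. The forecaster judged that this pairing of ends should put the two substituents on neighbouring carbons and should stabilise the transition state. It thought the chlorine would change this picture only slightly, and it expected a moderate height. For the energy of the reaction, the forecaster argued that the diene ring would give up its special stabilisation and that the bridged product would be less comfortable than an open one. It still expected energy to be released, since it reasoned that two sigma bonds would replace two pi bonds.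

Before any energy goes on the board we fix our convention: what follows is electronic energy at ωB97M-V/def2-TZVP on geometries from B3LYP-D3(BJ)/def2-SVP in the gas phase wherever nothing else is named, with each barrier counted from the separated molecules. For this saddle point we write down a barrier of 15.0 kcal/mol in electronic energy above the separated molecules at ωB97M-V/def2-TZVP//B3LYP-D3(BJ)/def2-SVP in the gas phase. On the height, then, the blind forecast of 17.0 kcal/mol for the barrier in electronic energy above the separated molecules at ωB97M-V/def2-TZVP//B3LYP-D3(BJ)/def2-SVP in the gas phase lies 2.0 kcal/mol over the calculated value and counts as a hit. Across the whole step we have a reaction energy in electronic energy between the separate, relaxed molecules of the two sides at ωB97M-V/def2-TZVP//B3LYP-D3(BJ)/def2-SVP in the gas phase that comes to -17.4 kcal/mol. The blind forecast of -13.0 kcal/mol for the reaction energy in electronic energy between the separate, relaxed molecules of the two sides at ωB97M-V/def2-TZVP//B3LYP-D3(BJ)/def2-SVP in the gas phase lies 4.4 kcal/mol over the calculated value.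

Now we keep the geometries and vary the level. Side by side, the barrier in electronic energy above the separated molecules in the gas phase, always with the saddle point and the minima on both sides as optimised at B3LYP-D3(BJ)/def2-SVP, comes to 9.5 kcal/mol at B3LYP-D3(BJ)/def2-SVP, 13.2 kcal/mol at B3LYP-D3(BJ)/def2-TZVP, 15.6 kcal/mol at M06-2X/def2-TZVP, 13.7 kcal/mol at ωB97X-D/6-311+G(d,p) and 15.0 kcal/mol at ωB97M-V/def2-TZVP. Against the geometry's own level, in electronic energy in the gas phase, the change from B3LYP-D3(BJ)/def2-SVP to B3LYP-D3(BJ)/def2-TZVP//B3LYP-D3(BJ)/def2-SVP raises the barrier, counted from the separated molecules, by 3.7 kcal/mol. Likewise, in electronic energy in the gas phase, the change from B3LYP-D3(BJ)/def2-SVP to M06-2X/def2-TZVP//B3LYP-D3(BJ)/def2-SVP raises the barrier, counted from the separated molecules, by 6.1 kcal/mol. For the remaining functional, in electronic energy in the gas phase, the change from B3LYP-D3(BJ)/def2-SVP to ωB97X-D/6-311+G(d,p)//B3LYP-D3(BJ)/def2-SVP raises the barrier, counted from the separated molecules, by 4.2 kcal/mol.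

The medium comes next. With toluene, going from the gas phase to a conductor-like polarizable continuum model of toluene at B3LYP-D3(BJ)/def2-SVP, in electronic energy, moves the barrier, counted from the separated molecules, by 0.1 kcal/mol, which counts as about the same, and going from the gas phase to the SMD (solvation model based on density) continuum model of toluene at B3LYP-D3(BJ)/def2-SVP, in electronic energy, moves the barrier, counted from the separated molecules, by 0.3 kcal/mol, which counts as about the same. With acetonitrile, going from the gas phase to a conductor-like polarizable continuum model of acetonitrile at B3LYP-D3(BJ)/def2-SVP, in electronic energy, moves the barrier, counted from the separated molecules, by 0.0 kcal/mol, which counts as about the same, and going from the gas phase to the SMD (solvation model based on density) continuum model of acetonitrile at B3LYP-D3(BJ)/def2-SVP, in electronic energy, moves the barrier, counted from the separated molecules, by 0.8 kcal/mol, which counts as about the same.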